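Let us put both partners on the board and read them as drawn. The three-atom partner is `[CH:6]#[N+:7][CH2-:4]`: C6 carries one hydrogen and is triply bonded to N7, which bears the formal positive charge, and C4 is a methylene end with the formal negative charge. The alkene partner is `CC/[CH:9]=[CH:5]/[N+](=O)[O-]`: C9 carries the ethyl group, C5 carries the nitro group, and the two substituents stand trans across the double bond. The product is `CC[C@H:9]1[CH:6]=[N:7][CH2:4][C@@H:5]1[N+](=O)[O-]`, a five-membered ring in which the ethyl group and the nitro group sit on neighbouring ring carbons.

What has to happen can be read off by comparing the drawings. C6-C9 forms, joining the methine end of the three-atom partner to the carbon with the ethyl group. C4-C5 forms, joining the methylene end to the carbon with the nitro group. C9-C5 drops to a single bond. The triple bond between C6 and N7 ends up drawn as a double bond in the ring.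

That leaves us with questions. Do the two new bonds grow in step, or does one go before the other? Where on the way does the energy reach its top, and how high is that top? We voice no answer yet and walk along the path instead.

Two conventions go on the corner of the board: bond orders are Wiberg bond orders in the IAO basis and charges are IAO charges. And for the energies, unless something else is named, an energy here is an electronic energy at B3LYP-D3(BJ)/def2-SVP in the gas phase, and a barrier is counted from the complex of the two partners.

We begin at the reactant end and look at the two gaps between the partners, the one at the ethyl-bearing carbon and the one at the nitro-bearing carbon. In the calculation, 2% into the stretch of the path in which the bonds change, the electronic energy at B3LYP-D3(BJ)/def2-SVP in the gas phase stands at 2.0 kcal/mol above the complex of the two partners; C6-C9 is 2.65 Å long (bond order 0.10), C4-C5 is 2.97 Å long (0.04).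

Next comes the top of the profile. How high is it? The path's own level has a barrier in electronic energy above the complex of the two partners at B3LYP-D3(BJ)/def2-SVP in the gas phase that comes to 4.4 kcal/mol. A single-point energy on the same geometries yields a barrier in electronic energy above the complex of the two partners at ωB97M-V/def2-TZVP//B3LYP-D3(BJ)/def2-SVP in the gas phase that comes to 6.1 kcal/mol. As for its place, the transition state lies at 29% of the stretch of the path in which the bonds change.

Now we move on toward the product end and look at the same two contacts again, each with its length and its bond order, and at where the energy stands relative to the complex. The computed path shows that 74% into the stretch of the path in which the bonds change, the electronic energy at B3LYP-D3(BJ)/def2-SVP in the gas phase stands at 25.7 kcal/mol below the complex of the two partners; C6-C9 is 1.60 Å long (bond order 0.92), C4-C5 is 2.23 Å long (0.62).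

What remains is the question of sequence for the two new bonds, and here along the path C4-C5 lags behind C6-C9.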